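Student: How close can somebody come to this fragmentation who has only the drawn structures to go by?

Let us start with what the forecaster could see, and what not. It had the reactant `[H]/N=[CH:9]\[CH:8](C=C)[NH:3][O:4]C`, the two products `[H]/[N:3]=[CH:8]\C=C` and `[H]/N=[CH:9]\[O:4]C`, and the list of the bonds that change. It had no energy, no length and no bond order from any calculation.

Read the structures yourself. C8 carries a vinyl group, the imine carbon C9 and the nitrogen N3. N3 carries the oxygen O4, which bears a methyl group. In the step the bond C9-O4 forms, C9-C8 breaks and O4-N3 breaks. C8-N3 rises to a double bond. The methoxy group ends on C9, and the molecule falls into two pieces. The reacting atoms C9, C8, N3 and O4 make a ring of four atoms at the transition state.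

The forecaster reasoned that a four-membered cyclic transition state with so many bonds reorganising would keep the climb from being cheap. It thought that several things would ease it again: the lone pair on N3 should push into the new double bond to C8 as C9 leaves, and the imine nitrogen on C9 could take up electron density as O4 attacks. The forecaster argued that the bond given up between nitrogen and oxygen would be a weak one, and that the vinyl group should help the new azadiene by conjugation. For the geometry, the forecaster expected the new bond from O4 to C9 to be long still, since the attack would be only partly advanced. The bond from O4 to N3 should be stretched beyond its normal length but would be unsevered. The forecaster judged that bond making and bond breaking would balance, and that the saddle point should therefore lie in the middle of the path.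

Now the calculation, beginning with geometry. In the reactant minimum the optimised structure has an O4-N3 distance of 1.42 Å at the reactant end of the path. At the saddle point the same pair of atoms shows an O4-N3 distance of 1.84 Å at the transition state. For this breaking bond, the forecast of 1.85 Å for O4-N3 came out 0.01 Å too long, which counts as a hit. The new bond stands at a C9-O4 distance of 1.81 Å, and it ends as a C9-O4 distance of 1.35 Å at the product end of the path. The blind forecast of 1.95 Å for C9-O4 at the transition state came out 0.14 Å too long, which counts as a hit.

Next comes the question of how far each bond has come. A word on definitions: charges are IAO charges and bond orders are Wiberg bond orders in the IAO basis, at B3LYP-D3(BJ)/def2-SVP. By that count C9-O4 has made 43% of its change in bond order at the transition state, C9-C8 has made 49% of its change in bond order and O4-N3 has made 47% of its change in bond order. The computed structure also has a synchronicity of 0.97 at the transition state. On where the saddle point lies, the blind forecast that the transition state would be central holds: the saddle point is central.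

The height of the climb remains. The convention comes before the number: barriers are counted from the minimum at the reactant end of the path; unless something else is named they are given in electronic energy, in the gas phase, at ωB97M-V/def2-TZVP//B3LYP-D3(BJ)/def2-SVP. The calculation finds a 64.3 kcal/mol barrier in electronic energy above the minimum at the reactant end of the path at ωB97M-V/def2-TZVP//B3LYP-D3(BJ)/def2-SVP in the gas phase. Here the blind forecast of 38.0 kcal/mol for the barrier in electronic energy above the minimum at the reactant end of the path at ωB97M-V/def2-TZVP//B3LYP-D3(BJ)/def2-SVP in the gas phase came out 26.3 kcal/mol too low.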